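Notes to self, the step in hand: `CC(=O)c1ccc([N+:3]([CH-:5][CH:8]=[CH2:6])=[CH2:9])cc1>>CC(=O)c1ccc([N:3]2[CH:5]=[CH:8][CH2:6][CH2:9]2)cc1`. The step drawn here, read from left to right, is a 1,5-electrocyclisation of a C-vinyl azomethine ylide. C9-C6 is the one new bond on the product side, and it closes the ring; no pair of atoms joined on the left comes apart on the right. N3-C9 drops to a single bond, C8-C6 drops to a single bond, and C5-C8 rises to a double bond. The reactant is an open-chain species with formal charges on two neighbouring atoms: plus on N3, minus on C5. Its N3 carries three groups: the methylene C9, the chain through C5, and a benzene ring with an acetyl group para to N3. C9 and C6 are both methylene ends with two hydrogens each, C9 on N3 and C6 on C8. C5 and C8 each carry one hydrogen. The product is a neutral molecule with no formal charge anywhere, and its five-membered ring holds N3 and the four carbons C5, C8, C6 and C9. C5 stands there as an alkene carbon bonded directly to N3, and C6 and C9 are two adjacent ring methylene groups. Each reaction energy is taken between the reactant and the product, each at its lowest located minimum; only the level of the energy changes: the geometries are those of B3LYP-D3(BJ)/def2-SVP; the energies are electronic, in the gas phase. From B3LYP-D3(BJ)/def2-SVP to ωB97M-V/def2-TZVP this step's reaction energy goes from -45.6 kcal/mol to -51.3 kcal/mol; the shift is -5.7 kcal/mol. In this class, with 124 steps counted, shifts run from -8.1 kcal/mol to -3.9 kcal/mol in eight cases of ten, with a median of -6.4 kcal/mol; this step is among those counted and lies inside that span. Given a further step of the class, take 6.4 kcal/mol off its reaction energy at B3LYP-D3(BJ)/def2-SVP to estimate the one at ωB97M-V/def2-TZVP, allowing 2.5 kcal/mol, that span's farthest reach from its median; it is the shift's spread that the margin measures: how near either level comes to the true value is another matter. On this step: -45.6 kcal/mol less 6.4 kcal/mol gives -52.0 kcal/mol, where ωB97M-V/def2-TZVP gives -51.3 kcal/mol; 0.7 kcal/mol apart, inside the margin.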